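Look at the reacting atoms in `FC(F)(F)OC[CH2:1][N+:7]#[C-:8]>>FC(F)(F)OC[CH2:1][C:8]#[N:7]`: C1 is a methylene carbon, and its carbon neighbour is another methylene carbon that carries an oxygen, which in turn bears a trifluoromethyl group. The step drawn here, read from left to right, is a rearrangement of an isocyanide to a nitrile. What is the molecule on the left? It is an isocyanide: C1 is bonded to N7, and N7 is joined by a triple bond to the terminal atom C8. As drawn, N7 carries a formal positive charge and C8 a formal negative charge. And the molecule on the right? You have a nitrile made of the same atoms: C1 is bonded to C8, and C8 is joined by a triple bond to the terminal atom N7, with no formal charges drawn. Which bonds change? C1-C8 is the new bond on the product side, and C1-N7 is lost. By reaction energy is meant the difference between the reactant and the product, each at its lowest located minimum; electronic energies in the gas phase are used throughout; one set of geometries, optimised at B3LYP-D3(BJ)/def2-SVP, serves both levels. At B3LYP-D3(BJ)/def2-SVP this step's reaction energy is -20.5 kcal/mol; at B3LYP-D3(BJ)/def2-TZVP it is -21.7 kcal/mol; that is a shift of -1.2 kcal/mol. Within the class, over 192 counted steps, the same change of level shifts the reaction energy by -1.6 kcal/mol in the median, by -1.7 kcal/mol to -1.3 kcal/mol in eight of ten; this step is among those counted and lies over that span. Given a further step of the class, the class's rule gives its reaction energy at B3LYP-D3(BJ)/def2-TZVP as the one at B3LYP-D3(BJ)/def2-SVP less 1.6 kcal/mol, allowing 0.3 kcal/mol, that span's farthest reach from its median; that margin is on the change of level alone. Applied to this step, the rule turns -20.5 kcal/mol into -22.1 kcal/mol (less 1.6 kcal/mol); at B3LYP-D3(BJ)/def2-TZVP the calculation gives -21.7 kcal/mol; the difference, 0.4 kcal/mol, is outside the margin.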